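Let us put the reactant on the board, `[H]/N=[C:7](/C)[CH:9](C)/[C:5](O)=[N:2]/C`, and read what sits where. C7 carries a methyl group and a double bond to a nitrogen that bears a hydrogen. C7 is bonded to C9, a saturated carbon with one hydrogen and a methyl group of its own. C9 is attached to C5, which holds a hydroxyl group and a double bond to N2, and N2 carries a methyl group. Beside it we draw the product, `[H]/N=[C:7](/C)[N:2](C)/[C:5](O)=[CH:9]\C`. There C7 sits on N2. So N2-C7 forms and C7-C9 breaks, while C5-C9 rises to a double bond and N2-C5 drops to a single bond. The reacting atoms N2, C5, C9 and C7 make up a ring of four atoms at the transition state.

What would one say from the drawings alone? The forecaster reasoned that the lone pair on N2 could reach toward C7 while the old carbon-carbon bond was only stretched. It reasoned that nothing on C9 beyond the methyl group would help that bond to let go, so the new bond to nitrogen should change ahead of the break. The forecaster pictured both changes around a single saddle, and it expected no intermediate between them. The forecaster thought that an enol product would offer little pull, so the transition state should sit near the middle of the path. The forecaster argued that so small a cyclic arrangement should be costly, and it expected a high barrier.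

Now we walk the path, and we settle our conventions beforehand: what follows is electronic energy at B3LYP-D3(BJ)/def2-SVP in the gas phase wherever nothing else is named, with each barrier counted from the minimum at the reactant end of the path. Also, bond orders are Wiberg bond orders in the IAO basis.

We begin at the reactant end and look at the distance between N2 and C7 and at the carbon-carbon bond that has to go: at 1% of the stretch of the path in which the bonds change the electronic energy at B3LYP-D3(BJ)/def2-SVP in the gas phase is 26.0 kcal/mol above the minimum at the reactant end of the path, with N2-C7 at 2.20 Å (bond order 0.08), C7-C9 at 1.57 Å (0.93).

Where is the top of the climb? In the calculation, the transition state lies at 31% of the stretch of the path in which the bonds change. The climb to that point comes out as a barrier of 57.1 kcal/mol in electronic energy above the minimum at the reactant end of the path at B3LYP-D3(BJ)/def2-SVP in the gas phase. A second level on the same geometries gives a barrier of 58.8 kcal/mol in electronic energy above the minimum at the reactant end of the path at ωB97M-V/def2-TZVP//B3LYP-D3(BJ)/def2-SVP in the gas phase. On the height, the blind forecast of 38.0 kcal/mol for the barrier in electronic energy above the minimum at the reactant end of the path at B3LYP-D3(BJ)/def2-SVP in the gas phase was 19.1 kcal/mol too low.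

At the saddle point itself we compare the two bonds around C7, and N2-C7 is further along than C7-C9 at the transition state. As for where the saddle sits, the blind forecast that the transition state would be central holds: judged by how far the bond changes have come, the transition state is central.

Next we move past the top, toward the product end, and look again at the same two contacts of C7: at 75% of the stretch of the path in which the bonds change the electronic energy at B3LYP-D3(BJ)/def2-SVP in the gas phase is 19.0 kcal/mol above the minimum at the reactant end of the path, with N2-C7 at 1.44 Å (bond order 0.97), C7-C9 at 2.81 Å (0.02).

How many stages does this path have? The blind forecast that the path would run in one stage holds: the path runs in one stage.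

That leaves the sequence of the two bond changes at C7. Along the path, N2-C7 is half changed at 25% of the stretch of the path in which the bonds change, and C7-C9 is half changed at 33% of that stretch. Concerning the sequence, the blind forecast that N2-C7 would change before C7-C9 along the path has the numbers leaning its way: they put N2-C7 ahead, though not by enough on every measure for a firm call.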